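What can I read off the drawing of this step, atom by atom?

Start with the reaction as drawn, `[CH:2]#[N+:3][CH2-:5].C[C:8](C)=[CH:9]C=O>>C[C:8]1(C)[CH2:5][N:3]=[CH:2][C@H:9]1C=O`, and with what sits on the reacting atoms. As drawn, from left to right, this step is a 1,3-dipolar cycloaddition of a nitrile ylide to an alkene.

In the ylide, C2 carries one hydrogen and a triple bond to N3, and N3 holds the formal positive charge. C5 is a methylene end on N3 and holds the formal negative charge. In the alkene, C8 bears two methyl groups, while C9 bears one hydrogen and the aldehyde group. The product is one ring of five atoms, four of them carbon and one nitrogen, and it has no formal charges. Two bonds form and no atom leaves its neighbour. C2-C9 joins the ylide's hydrogen-bearing carbon to the carbon with the aldehyde group, and C5-C8 joins the methylene end to the carbon with the two methyl groups. C9-C8 drops to a single bond. The ring holds a carbon-nitrogen double bond in place of the ylide's triple bond. In the product, C9 is drawn with one defined configuration.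

Electronic energies in the gas phase are used throughout; reaction energies are differences between the separate, relaxed molecules of the two sides; only the level of the energy changes: the geometries are those of B3LYP-D3(BJ)/def2-SVP. The reaction energy of this step is -67.3 kcal/mol at M06-2X/def2-TZVP, -70.8 kcal/mol at ωB97M-V/def2-TZVP; that is a shift of -3.5 kcal/mol. Over 262 counted steps of this class, the shift has its median at -3.8 kcal/mol; -4.3 kcal/mol to -3.4 kcal/mol holds eight of ten; among those counted, this step lies inside that span. Given a further step of the class, take 3.8 kcal/mol off its reaction energy at M06-2X/def2-TZVP to estimate the one at ωB97M-V/def2-TZVP, with a margin of 0.5 kcal/mol, that span's farthest reach from its median; what the margin covers is the shift's spread among the counted steps, not the error of either level. For this step the rule yields -67.3 kcal/mol less 3.8 kcal/mol, that is -71.1 kcal/mol; the calculation at ωB97M-V/def2-TZVP has -70.8 kcal/mol, a gap of 0.3 kcal/mol, inside the margin.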